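`[CH3:5][OH:6].C[C@H](c1ccoc1)[CH:1]=[O:9]>>[CH2:5]=[O:6].C[C@H](c1ccoc1)[CH2:1][OH:9]`

`[CH3:5][OH:6].C[C@H](C1OCCO1)[CH:1]=[O:9]>>[CH2:5]=[O:6].C[C@H](C1OCCO1)[CH2:1][OH:9]`

The pair shown is made of two reactions of a single class: from left to right as drawn, an uncatalysed transfer of two hydrogens from an alcohol to a carbonyl group each time.

The single change between the two structures is one ring: the 3-furyl member carries a furan ring, joined through a ring carbon that has no bond to the ring oxygen, and the 1,3-dioxolan-2-yl member carries a saturated five-membered ring with two oxygens, joined through the carbon between them. On the left-hand side of each reaction stand methanol and an aldehyde, with C1 as its carbonyl carbon and O9 as its carbonyl oxygen. On the right-hand side stand formaldehyde and a primary alcohol. For both members the right-hand side has two new bonds, H5-C1 and H6-O9, and has lost two, H5-C5 and O6-H6. C5-O6 rises to a double bond, and C1-O9 drops to a single bond. The changed ring belongs to the aldehyde on the left and to the alcohol on the right, while C5 and O6 lie in the other molecule. On both sides the ring stands on the carbon next to C1, a carbon that also bears a methyl group. The ring atom at that join lies two bonds from C1 and three from O9.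

Reactants and products keep their gas-phase structures, and the solvent model is applied to these in a single-point calculation; for both members the reaction energy is taken between the separate, relaxed molecules of the two sides, right-hand side less left-hand side; lower means further towards the negative; at 1.0 kcal/mol or less apart, two reaction energies are too close to call; the level B3LYP-D3(BJ)/def2-SVP and electronic energy are common to the four reaction energies.

In the gas phase, 3.7 kcal/mol is computed as the reaction energy of the 3-furyl member, 0.1 kcal/mol as that of the 1,3-dioxolan-2-yl member: a difference of 3.6 kcal/mol, and the 1,3-dioxolan-2-yl member lies lower.

The 3-furyl member has a reaction energy of 4.8 kcal/mol in a conductor-like polarizable continuum model of acetonitrile, the 1,3-dioxolan-2-yl member one of 1.2 kcal/mol, so that the 1,3-dioxolan-2-yl member lies 3.6 kcal/mol lower.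

On paper, the 1,3-dioxolan-2-yl member's reaction forwards and the 3-furyl member's backwards add up to an exchange, whose energy is the 1,3-dioxolan-2-yl member's reaction energy less the 3-furyl member's.

As the medium changes, the 3-furyl member's reaction energy shifts by +1.1 kcal/mol, the 1,3-dioxolan-2-yl member's by +1.1 kcal/mol: the difference stays at -3.6 kcal/mol, the same to the tenth.

For 242 pairs from 215 reactions of the class, a reaction energy shifts by 0.8 kcal/mol in the median, a difference by 0.5 kcal/mol (sizes only); eight in ten differences change by 1.1 kcal/mol at most; for the 153 pairs that can be ranked in the gas phase, the ranking in the conductor-like model of acetonitrile is the same in 143, reversed in none and too close to call in 10; this pair is part of that count.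

For one more pair from the class, the difference in the gas phase is kept as the estimate in the conductor-like model of acetonitrile, with 1.1 kcal/mol either way covering eight cases out of ten; the ranking is kept in 143 of 153 ranked pairs; one reaction energy alone shifts by 0.8 kcal/mol in the median, more than the 0.5 kcal/mol of a difference but short of double; the accuracy of the continuum model is not what these counts test.

In this pair the difference is the same to the tenth at both settings, within the rule's 1.1 kcal/mol; the ranking is the same both times: the 1,3-dioxolan-2-yl member lies lower in the gas phase and in the conductor-like model of acetonitrile.

How often such an estimate holds was counted on some computed cases of the class; for further cases it may hold less often.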